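Start with the groups, as drawn in `C/[C:7](=[N:8]/[CH:3](C)C)[C:5](C)(C)O>>C[CH:5](C)O.C[C-:7]=[N+:8]=[C:3](C)C`: C3 bears two methyl groups and H3 and is joined to N8, C5 bears two methyl groups and a hydroxyl group, and C7 bears a methyl group and stands between C5 and N8. Sorted by what happens to the bonds, this step stands with steps that start from one molecule, from two public data sets, recomputed at one level, in which likewise a carbon-hydrogen bond forms, a carbon-carbon bond breaks, a carbon-hydrogen bond breaks and a carbon-nitrogen single bond becomes a double bond. For the class it counts which bonds change and which of them share an atom, nothing else in the molecule; no member has more than 10 non-hydrogen atoms.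

The reactant is one open-chain imine, with C7 as the imine carbon, doubly bonded to N8. The group on N8 is isopropyl, attached through C3, and H3 is the sole hydrogen on C3. Beyond its methyl group, C7 carries a tertiary alcohol carbon, C5, which has no hydrogen in the reactant. Note to self: C3 and C5 are linked through N8 and C7, a chain of four heavy atoms. One molecule gives two here. C3-H3 breaks, C5-H3 forms, C5-C7 breaks, and C3-N8 rises to a double bond, all in the same step. One product, `C[CH:5](C)O`, is isopropyl alcohol, and what is new in it is the former H3 on C5, in the place C7 held. The other product, `C[C-:7]=[N+:8]=[C:3](C)C`, is a chain of C7, N8 and C3 with double bonds on both sides of N8. N8 is drawn with a formal positive charge, C7 with a formal negative charge and its methyl group as sole substituent, and C3 with two methyl groups and no hydrogen. The two formal charges cancel, and the molecule is neutral.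

One level throughout, B3LYP-D3(BJ)/def2-SVP, geometries and harmonic frequencies included; 298.15 K, an ideal gas at 1 atm; in this class one molecule passes through the saddle point; each barrier is taken from the minimum at the reactant end of the path. The Gibbs free energy of activation is the electronic barrier plus the changes in zero-point energy and thermal enthalpy, plus the entropy term, which is minus the temperature times the change in entropy. This step's barrier is 82.2 kcal/mol in electronic energy and 74.8 kcal/mol in free energy: a correction of -7.4 kcal/mol. 69 steps counted for the class: a median correction of -6.3 kcal/mol, four in five between -7.3 kcal/mol and -4.1 kcal/mol; this step's correction lies under that range. To estimate a further step of this class, take 6.3 kcal/mol off its electronic barrier and expect to be within 2.2 kcal/mol, as for at least four in five counted steps. On this step the rule predicts 75.9 kcal/mol, the calculation finds 74.8 kcal/mol, 1.1 kcal/mol away, inside the margin; the margin is the greater distance from the median to an end of the range, so a step past the end nearer the median may still fall inside it. B3LYP-D3(BJ)/def2-SVP puts this step's electronic barrier too low: on the same geometries ωB97M-V/def2-TZVP gives 90.5 kcal/mol.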